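Which pairing of the azide `Fc1c(F)c(F)c([N:7]=[N+:2]=[N-:9])c(F)c1F` with the ring double bond of `O=[N+]([O-])[C:3]1=[CH:6]CCC1` has the lower barrier in the calculation, and what sets the two transition states apart?

Both paths start from these same two molecules, and they differ only in which nitrogen meets which carbon. In the azide, the chain runs from N7, which carries the pentafluorophenyl ring, through the middle nitrogen N2 to the terminal nitrogen N9. In the other partner, C3 carries the nitro group, C6 carries a hydrogen, and the double bond joins the two. Each end of the azide chain must bond to one of these carbons, and there are two ways to pair them.

One pairing is the nitro-bearing carbon at terminal nitrogen path, drawn as `Fc1c(F)c(F)c([N:7]=[N+:2]=[N-:9])c(F)c1F.O=[N+]([O-])[C:3]1=[CH:6]CCC1>>O=[N+]([O-])[C@:3]12CCC[C@H:6]1[N:7](c1c(F)c(F)c(F)c(F)c1F)[N:2]=[N:9]2`. Here N7-C6 forms and N9-C3 forms. In the product, C3 holds the nitro group and N9, while C6 holds its hydrogen and N7 with the aryl ring.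

The other pairing is the nitro-bearing carbon at substituted nitrogen path, drawn as `Fc1c(F)c(F)c([N:7]=[N+:2]=[N-:9])c(F)c1F.O=[N+]([O-])[C:3]1=[CH:6]CCC1>>O=[N+]([O-])[C@@:3]12CCC[C@@H:6]1[N:9]=[N:2][N:7]2c1c(F)c(F)c(F)c(F)c1F`. Here N7-C3 forms and N9-C6 forms. In this product, C3 holds the nitro group and N7 with the aryl ring, while C6 holds its hydrogen and N9.

On either path the double bond between the two ring carbons drops to a single bond, and so does the azide's N7-N2 double bond. Each product holds a new five-membered ring with three nitrogens in a row, fused to the original five-membered ring. The two products differ in where the aryl-bearing nitrogen stands.

The answer has to settle several points. How long are the new bonds at each transition state, and how far has each come? How high is each barrier? What separates the two products in energy?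

The bond orders are of Wiberg's kind, in the IAO basis, at B3LYP-D3(BJ)/def2-SVP.

Take the nitro-bearing carbon at terminal nitrogen path. How long are its two new bonds? N7-C6 at the transition state of the nitro-bearing carbon at terminal nitrogen path, 2.11 Å, is shorter than N9-C3, 2.17 Å. As for their progress, N7-C6 has made 36% of its change in bond order at the transition state of the nitro-bearing carbon at terminal nitrogen path, and N9-C3 has made 32% of its change in bond order. Set side by side, N7-C6 and N9-C3 are about equally far along at the transition state of the nitro-bearing carbon at terminal nitrogen path.

The same questions go to the rival saddle point. N7-C3 at the transition state of the nitro-bearing carbon at substituted nitrogen path, 2.19 Å, is longer than N9-C6, 2.04 Å. In bond order, N7-C3 has made 28% of its change in bond order at the transition state of the nitro-bearing carbon at substituted nitrogen path, and N9-C6 has made 41% of its change in bond order.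

Where do these saddle points stand on the way from the two molecules to the ring? The transition state is early in both paths.

Now the energies, and unless the sentence names something else, read every energy as electronic energy at ωB97M-V/def2-TZVP on geometries from B3LYP-D3(BJ)/def2-SVP in the gas phase and every barrier as measured from the separated molecules. Placing the two saddle points next to each other, from the nitro-bearing carbon at terminal nitrogen path to the nitro-bearing carbon at substituted nitrogen path the barrier in electronic energy above the separated molecules at ωB97M-V/def2-TZVP//B3LYP-D3(BJ)/def2-SVP in the gas phase goes up by 1.5 kcal/mol, from 13.7 kcal/mol to 15.2 kcal/mol. For the verdict, the nitro-bearing carbon at terminal nitrogen path is favoured over the nitro-bearing carbon at substituted nitrogen path, of the paths computed.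

Now the products of the two pairings. The reaction energy in electronic energy between the separate, relaxed molecules of the two sides at ωB97M-V/def2-TZVP//B3LYP-D3(BJ)/def2-SVP in the gas phase on the nitro-bearing carbon at terminal nitrogen path, -32.9 kcal/mol, is higher than that on the nitro-bearing carbon at substituted nitrogen path, -34.0 kcal/mol.

The level used for the geometries has its own pair of barriers. The barrier in electronic energy above the separated molecules at B3LYP-D3(BJ)/def2-SVP in the gas phase on the nitro-bearing carbon at terminal nitrogen path, 8.3 kcal/mol, and that on the nitro-bearing carbon at substituted nitrogen path, 8.4 kcal/mol, are about the same.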